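`C=C/[CH:7]=[CH:8]\[CH:1]=[CH:2]/[CH2:3]C(F)(F)F>>C=C[CH2:7]/[CH:8]=[CH:1]\[CH:2]=[CH:3]\C(F)(F)F`

`C=C/[CH:7]=[CH:8]\[CH:1]=[CH:2]/[CH2:3]c1cccc([N+](=O)[O-])c1>>C=C[CH2:7]/[CH:8]=[CH:1]\[CH:2]=[CH:3]\c1cccc([N+](=O)[O-])c1`

The two reactions shown share their class: either one, taken from left to right as drawn, is a [1,5]-sigmatropic hydrogen shift.

Both members share a chain of seven carbons, with the named atoms C3, C2, C1, C8 and C7 lying along it in that sequence. On the left-hand side of each reaction, C3 is a saturated carbon holding two hydrogens, one of them H3, and the varied group, while C7 is a double-bonded carbon holding one hydrogen. On the right-hand side stands an isomer of that molecule, in which C7 is a saturated carbon holding two hydrogens, one of them the former H3, and C3 is a double-bonded carbon holding one hydrogen and the varied group. The right-hand side has the new bond H3-C7, and H3-C3 is lost. C3-C2 rises to a double bond, and so does C1-C8. C2-C1 drops to a single bond, and so does C8-C7.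

The one group that is changed stands on C3. In the trifluoromethyl member it is a trifluoromethyl group, joined to C3 through its carbon. In the 3-nitrophenyl member it is a benzene ring joined to C3 through a ring carbon, with a nitro group on the ring two ring bonds from that carbon. C3 is itself an atom whose bonds change, and the group stands directly on it on both sides. Three carbons, C2, C1 and C8, lie between C3 and C7.

One definition serves both members: right-hand side less left-hand side, taken between the reactant and the product, each at its lowest located minimum; the same structures, those optimised in the gas phase, are used in both media; only the medium changes; the reaction energies stay electronic and at B3LYP-D3(BJ)/def2-SVP; which member has the lower, that is the more negative, reaction energy is said only for differences above 1.0 kcal/mol.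

In the gas phase the trifluoromethyl member shows a reaction energy of 7.8 kcal/mol, the 3-nitrophenyl member one of 0.9 kcal/mol; the 3-nitrophenyl member's reaction energy is the lower of the two, by 6.9 kcal/mol.

The trifluoromethyl member has a reaction energy of 8.1 kcal/mol in a conductor-like polarizable continuum model of acetonitrile, the 3-nitrophenyl member one of 1.0 kcal/mol; the two differ by 7.1 kcal/mol, with the 3-nitrophenyl member the lower.

The difference, the 3-nitrophenyl member's reaction energy less the trifluoromethyl member's, is itself a reaction energy: that of a formal exchange, the 3-nitrophenyl member's reaction run forwards and the trifluoromethyl member's run backwards.

On going from the gas phase to the conductor-like model of acetonitrile the reaction energy of the trifluoromethyl member shifts by +0.3 kcal/mol, the one of the 3-nitrophenyl member by +0.1 kcal/mol; with its sign, the difference is -6.9 kcal/mol before and -7.1 kcal/mol after the change, 0.2 kcal/mol apart.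

For this class the count runs over 146 pairs, which draw on 105 reactions: by size, reaction energies shift by 0.4 kcal/mol in the median and differences change by 0.3 kcal/mol; eight in ten differences change by no more than 0.7 kcal/mol; a lower member is named in the gas phase in 81 pairs; in the conductor-like model of acetonitrile that member stays lower in 62, gives way in none, and the call is too close in 19; this pair was itself counted.

Looking ahead to the next pair of this class, the difference in the conductor-like model of acetonitrile can be put equal to the one in the gas phase, a rule that is off by 0.7 kcal/mol or less eight times out of ten; the ranking is kept in 62 of 81 ranked pairs; one reaction energy alone shifts by 0.4 kcal/mol in the median, more than the 0.3 kcal/mol of a difference but short of double; agreement between the two settings is counted; the accuracy of the continuum model is a separate matter.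

This pair's own difference changes by 0.2 kcal/mol between the two settings, within the rule's 0.7 kcal/mol; the ranking is the same both times: the 3-nitrophenyl member lies lower in the gas phase and in the conductor-like model of acetonitrile.

How often such an estimate holds was counted on some computed cases of the class; for further cases it may hold less often.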